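`CCOc1ccccc1[C:3]1=[CH:6][C:5](=[O:1])[C:10](=[O:2])[O:7]1`

Start with a five-membered ring that holds one oxygen and two neighbouring carbonyl groups. On that ring, C10 carries O2 and sits between O7 and C5. C5 carries O1. O7 links C10 to C3, and C3 bears an aryl ring with an ethoxy group next to the point of attachment. C6, with its one hydrogen, is double-bonded to C3 and joined to C5.

Here is the step as drawn: `CCOc1ccccc1[C:3]1=[CH:6][C:5](=[O:1])[C:10](=[O:2])[O:7]1>>CCOc1ccccc1[C:3]([CH:6]=[C:5]=[O:1])=[O:7].[C-:10]#[O+:2]`.

As drawn, from left to right, this step is a loss of carbon monoxide from a furan-2,3-dione to an alpha-oxoketene.

Which bonds have to go? O7-C10 and C10-C5 break, so C10 leaves with O2 as carbon monoxide. In what stays behind, O7-C3 rises to a double bond, C6-C3 drops to a single bond and C5-C6 rises to a double bond; in the carbon monoxide, C10-O2 rises to a triple bond.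

What might you say from the drawing alone? Listen to how the forecaster argued. The forecaster reasoned that O7-C10 would be the weaker bond and would go first. It thought that the lone pairs on O7 could delocalize toward C3 as O7 pulled away. The forecaster expected the stiffer C10-C5 between two carbonyl carbons to follow. It pictured one motion in one stage with no intermediate. The forecaster reasoned that losing carbon monoxide from such a ring would need heating, and it inferred a figure for the barrier from that. It thought both bonds to C10 would have to be well extended at the transition state, and it concluded that the transition state would be central.

Now walk the path with me. Energies are given in electronic energy at B3LYP-D3(BJ)/def2-SVP in the gas phase, unless something else is named, and a barrier is counted from the minimum at the reactant end of the path. The bond orders are of Wiberg's kind, in the IAO basis.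

Keep your eye on the two bonds at C10: 2% into the stretch of the path in which the bonds change, the electronic energy at B3LYP-D3(BJ)/def2-SVP in the gas phase stands at 6.7 kcal/mol above the minimum at the reactant end of the path; O7-C10 is 1.48 Å long (bond order 0.89), C10-C5 is 1.63 Å long (0.83).

Where does the transition state lie? The transition state lies at 49% of the stretch of the path in which the bonds change.

Look at O7-C10 and C10-C5 there: 49% into the stretch of the path in which the bonds change, the electronic energy at B3LYP-D3(BJ)/def2-SVP in the gas phase stands at 30.9 kcal/mol above the minimum at the reactant end of the path; O7-C10 is 2.05 Å long (bond order 0.26), C10-C5 is 2.09 Å long (0.35).

At 49% of that stretch the path is not yet at its end: the energy there lies 9.8 kcal/mol above the minimum at the product end of the path. The whole step comes to a 21.1 kcal/mol reaction energy in electronic energy between the minima at the two ends of the path at B3LYP-D3(BJ)/def2-SVP in the gas phase.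

How high is the climb? The calculation gives a barrier of 30.9 kcal/mol in electronic energy above the minimum at the reactant end of the path at ωB97M-V/def2-TZVP//B3LYP-D3(BJ)/def2-SVP in the gas phase. The path's own energies show a barrier of 30.9 kcal/mol in electronic energy above the minimum at the reactant end of the path at B3LYP-D3(BJ)/def2-SVP in the gas phase. The blind forecast of 32.0 kcal/mol for the barrier in electronic energy above the minimum at the reactant end of the path at B3LYP-D3(BJ)/def2-SVP in the gas phase lies 1.1 kcal/mol over the calculated value and counts as a hit.

How far have the bond changes come at the saddle point? The blind forecast that the transition state would be central does not hold: judged by how far the bond changes have come at the transition state, 68% on average (under 40% early, over 60% late), the transition state is late; the per cent of the stretch says where it lies on the way, which is another measure.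

And the sequence at C10, which bond goes when? The blind forecast that O7-C10 would change before C10-C5 along the path has the numbers leaning in its favour: they put O7-C10 ahead at the transition state, though not by enough on every measure for a firm call.

What about the overall shape of the path? The forecast that the path would run in one stage holds: along the path the bonds change in one stage.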